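Student: What has to happen to the bonds in `C[Se@:1](=[O:4])[C@@:9]1(C2CC2)CCCC[CH2:5]1>>C[Se:1][OH:4].C1CC[CH:5]=[C:9](C2CC2)C1`?

Tutor: H5-O4 has to form, while H5-C5 and C9-Se1 have to break. As drawn, from left to right, this step is a selenoxide syn elimination. Let us take the molecules one at a time. The reactant has three partners on Se1: a methyl group, the doubly bonded O4, and C9. Se1 is a stereocentre as drawn, but C9, despite its stereo mark, is not, since its two ring arms are alike. C9 is a member of a six-membered carbon ring, and beside Se1 and its two ring neighbours it carries a cyclopropyl group. C9 bears no hydrogen. C5 is one of those ring neighbours, a ring methylene with H5 as one of its two hydrogens. Of the two products, the selenium compound has Se1 bonded to the methyl group and to O4; Se1-O4 drops to a single bond, and O4 carries the former H5. The other product is a hydrocarbon with a six-membered ring, in which C5-C9 rises to a double bond. In that ring the cyclopropyl group stands on C9, and C5 carries one hydrogen.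

One level serves throughout, B3LYP-D3(BJ)/def2-SVP, and the energies are electronic; a solvent model enters by single points alone, on the geometries optimised in the gas phase; each barrier stands above the reactant at its lowest located minimum. In the gas phase this step's barrier is 19.4 kcal/mol; in a conductor-like polarizable continuum model of acetonitrile it is 21.0 kcal/mol; that makes a shift of +1.6 kcal/mol. Looking at all 134 counted steps of this class, the median of the shifts is +2.1 kcal/mol, and +0.8 kcal/mol to +3.0 kcal/mol is the span of eight in ten; this step is one of the counted; it lies within that span. As for a further step of this class, the class's rule gives that step's barrier in the conductor-like model of acetonitrile as the one in the gas phase plus 2.1 kcal/mol; the margin that goes with the estimate is 1.3 kcal/mol, the farthest that the span runs from its median; the margin is as wide as the shift scatters in the class and says nothing of a model's accuracy; at 1.3 kcal/mol the margin is over half of the median's 2.1 kcal/mol: the rule says which way the barrier shifts rather than how far. On the present step 19.4 kcal/mol plus 2.1 kcal/mol comes out at 21.5 kcal/mol; in the conductor-like model of acetonitrile the calculation finds 21.0 kcal/mol; the two lie 0.5 kcal/mol apart, inside the margin; the barrier in the gas phase, left as it is, lies 1.6 kcal/mol from the value computed in the conductor-like model of acetonitrile. With the geometries unchanged, a better level, ωB97M-V/def2-TZVP, gives this step a gas-phase barrier of 26.5 kcal/mol.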